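Let us put the step on the board: `C[C:5]([CH3:4])=[CH:6][C-:10](C)[N+:3]#[C:1]C1CCC1>>C[C:5](=[CH2:4])/[CH:6]=[C:10](C)\[N:3]=[CH:1]\C1CCC1`. H4-C1 has to form and H4-C4 has to break. The step drawn here, read from left to right, is a [1,6] shift of hydrogen from a methyl group, cis to the dipole on the far carbon of the vinyl group, to the nitrile carbon of a C-vinyl nitrile ylide, giving a 2-azatriene.

We read along the chain: C4, C5, C6, C10, N3, C1. C4 is a methyl carbon on C5, and C5 carries a second methyl group. C10 carries a methyl group as well, and the formal charges stand on this stretch: negative on C10, positive on N3. C1 bears the cyclobutyl group. The drawn product also demands changes in the chain between the two carbons that trade the hydrogen: C4-C5 rises to a double bond, C6-C10 rises to a double bond, C5-C6 drops to a single bond, and C1-N3 drops from a triple to a double bond.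

That leaves several questions open for us. How close does the hydrogen stay to each carbon at the saddle point? Which of the two bonds has come further there? What is the chain doing meanwhile? And how high is the climb?

We begin with distances. For scale, the two ends of the path have H4-C4 at 1.11 Å at the reactant end of the path and H4-C1 at 1.11 Å at the product end of the path. The optimised saddle point has lengths of 1.42 Å for H4-C1 and 1.31 Å for H4-C4 at the transition state.

Distances alone leave the question of progress open, and for that we turn to bond orders and charges: charges are IAO charges and bond orders are Wiberg bond orders in the IAO basis, at B3LYP-D3(BJ)/def2-SVP. At the saddle point the calculation has a bond order of 0.41 for H4-C1 at the transition state and a bond order of 0.52 for H4-C4. H4-C1 stands at 44% of its change in bond order, and H4-C4 stands at 45% of its change in bond order. H4-C4 and H4-C1 are about equally far along at the transition state.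

Now the chain. Here we find a bond order of 1.25 for C4-C5 at the transition state, a bond order of 1.27 for C6-C10 and a bond order of 1.53 for C5-C6. What about C10-N3, drawn as a single bond on both sides? It comes out with a bond order of 1.41 for C10-N3.

What charge does the travelling hydrogen carry? H4 has 0.13 e on H4 at the reactant end of the path and 0.12 e on H4 at the transition state.

Where does all this place the saddle point between the two ends? The saddle point is central, and on average the two forming and breaking bonds stand at 44% of their change in bond order at the transition state. Does the path break up into separate events? In the calculation, along the path the bonds change in one stage.

We can now turn to the energy. What follows is free energy (harmonic, 1 M) at ωB97M-V/def2-TZVP on geometries from B3LYP-D3(BJ)/def2-SVP in the gas phase, with each barrier counted from the minimum at the reactant end of the path, wherever nothing else is named. The calculation gives the step a barrier of 13.4 kcal/mol at ωB97M-V/def2-TZVP//B3LYP-D3(BJ)/def2-SVP in the gas phase, in free energy (harmonic, 1 M), above the minimum at the reactant end of the path. And where does the step end? The path closes with a reaction energy of -22.7 kcal/mol at ωB97M-V/def2-TZVP//B3LYP-D3(BJ)/def2-SVP in the gas phase, in free energy (harmonic, 1 M), between the minima at the two ends of the path.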